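In `C=[C:8]([N:6]=[C:7]=O)[OH:1]>>C=[C:8]=[N:6][C:7](=O)[OH:1]`, the bond to make is O1-C7 and the bond to break is C8-O1. A class means here the same pattern of bonds that form, break or change their order, between the same elements; its members are steps of two public data sets, computed anew.

The starting molecule, `C=[C:8]([OH:1])[N:6]=[C:7]=O`, is an enol and an isocyanate in one. C8 carries three things: a hydroxyl group through O1, a double bond to a methylene end, and a single bond to N6. N6 bears no hydrogen; its two neighbours are C8 and C7. C7 is the central carbon of the isocyanate unit, with a double bond to N6 and a double bond to a terminal oxygen, and as drawn it has no single bond at all. The hydrogen on O1 stays on O1 in both drawn structures.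

C8 and C7 are not bonded to each other, but both are joined to N6. The hydroxyl group therefore has to pass across the nitrogen, from one carbon to the other, and it goes as a whole, oxygen and hydrogen alike. In the same step, N6-C7 drops to a single bond and C8-N6 rises to a double bond. At the saddle point the reacting atoms O1, C8, N6 and C7 form a ring of four atoms. The methylene end and the terminal oxygen are spectators, drawn with their double bonds on both sides of the arrow.

What is new in the product, `C=[C:8]=[N:6][C:7](=O)[OH:1]`, is a ketenimine unit, a run of two double bonds from the methylene end through C8 to N6. C8 now bears no oxygen, and C7 bears the hydroxyl group beside its carbonyl oxygen.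

Electronic energies in the gas phase, barriers from the minimum at the reactant end of the path; both levels on geometries from B3LYP-D3(BJ)/def2-SVP. From B3LYP/def2-SVP to B3LYP-D3(BJ)/def2-SVP this step's barrier goes from 53.0 kcal/mol to 52.8 kcal/mol: by -0.2 kcal/mol. For that change the class's median is -0.7 kcal/mol over 72 steps computed alike; eight of ten lie between -1.3 kcal/mol and -0.2 kcal/mol; this step lies at the upper edge of that span. A next step of this class computed alike: its barrier at B3LYP/def2-SVP plus the class's median, give or take 0.6 kcal/mol, is what to expect at B3LYP-D3(BJ)/def2-SVP: it held in eight of ten or more of these steps. On this step itself 53.0 kcal/mol with the median added gives 52.3 kcal/mol, 0.5 kcal/mol from the 52.8 kcal/mol at B3LYP-D3(BJ)/def2-SVP: within that allowance; taken as it is, the barrier at B3LYP/def2-SVP misses that at B3LYP-D3(BJ)/def2-SVP by 0.2 kcal/mol; this step is itself among the 72 steps counted.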